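`O=[C:7]1[CH:6]=[CH:3][C@:4]1(F)c1ccncc1`

The question is how high the barrier to opening the ring stands across seven reactants that differ only in the group on C4, and which other quantity changes along with that barrier. Each reactant holds a four-membered ring. Its atoms are C7, C6, C3 and C4. C4 carries a fluorine atom and the varied group, and its neighbours in the ring are C7 and C3. C7 carries a doubly bonded oxygen atom, while C3 and C6 each carry one hydrogen atom and share the double bond of the ring. For the 4-pyridyl member the whole step is `O=[C:7]1[CH:6]=[CH:3][C@:4]1(F)c1ccncc1>>O=[C:7]=[CH:6]/[CH:3]=[C:4](\F)c1ccncc1`.

One bond breaks in every member, C7-C4, and the ring opens to a chain. C7-C6 rises to a double bond, C3-C4 rises to a double bond, and C6-C3 drops to a single bond. C7 thus ends with two double bonds, one to oxygen and one to C6, and the fluorine atom stays on C4. The varied group therefore stands directly on one atom of the breaking bond in every member, and the other atom of that bond, C7, is the same throughout. What differs is the atom joined to C4 and what lies beyond it.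

The seven groups fall into three sets as drawn. The 4-pyridyl group is a six-membered ring with one nitrogen atom, and the 2-furyl group is a five-membered ring with one oxygen atom. In `O=[C:7]1[CH:6]=[CH:3][C@:4]1(F)c1ccncc1` and `O=[C:7]1[CH:6]=[CH:3][C@@:4]1(F)c1ccco1` the atom joined to C4 is an unsaturated ring carbon, and in the drawn products the double bonds of the ring stand directly beside C3-C4. The second set is `O=[C:7]1[CH:6]=[CH:3][C@:4]1(F)C(F)F` and `O=[C:7]1[CH:6]=[CH:3][C@:4]1(F)C(F)(F)F`, where the atom joined to C4 is a saturated carbon that carries two or three further fluorine atoms. The third set is `CC[C@@:4]1(F)[CH:3]=[CH:6][C:7]1=O`, `O=[C:7]1[CH:6]=[CH:3][C@@:4]1(F)C1CC1` and `O=[C:7]1[CH:6]=[CH:3][C@:4]1(F)Cc1ccccc1`, where the atom joined to C4 is a saturated carbon and the group holds only carbon and hydrogen. The cyclopropyl group is a three-membered ring. The benzyl group holds a methylene carbon and, beyond it, a six-membered ring of carbon atoms. In the benzyl product that methylene carbon lies between C4 and the ring.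

How high is the barrier in each set, and do the three sets stay apart? Barriers are counted from the minimum at the reactant end of the path; unless something else is named they are given in electronic energy, in the gas phase, at ωB97M-V/def2-TZVP//B3LYP-D3(BJ)/def2-SVP. In the calculation, for the two members with unsaturated rings on C4, the barrier in electronic energy above the minimum at the reactant end of the path at ωB97M-V/def2-TZVP//B3LYP-D3(BJ)/def2-SVP in the gas phase for the 4-pyridyl member, 32.8 kcal/mol, and that for the 2-furyl member, 32.5 kcal/mol, are about the same. Across the second and third sets, the barrier in electronic energy above the minimum at the reactant end of the path at ωB97M-V/def2-TZVP//B3LYP-D3(BJ)/def2-SVP in the gas phase for the difluoromethyl member, 36.9 kcal/mol, and that for the cyclopropyl member, 36.2 kcal/mol, are about the same. Two further members stand side by side: the barrier in electronic energy above the minimum at the reactant end of the path at ωB97M-V/def2-TZVP//B3LYP-D3(BJ)/def2-SVP in the gas phase for the trifluoromethyl member, 35.4 kcal/mol, is lower than that for the ethyl member, 37.5 kcal/mol. The benzyl group gives a 37.2 kcal/mol barrier in electronic energy above the minimum at the reactant end of the path at ωB97M-V/def2-TZVP//B3LYP-D3(BJ)/def2-SVP in the gas phase for the benzyl member. Over all seven reactants the calculation finds a range of 5.0 kcal/mol between the lowest and the highest value of the barrier in electronic energy above the minimum at the reactant end of the path at ωB97M-V/def2-TZVP//B3LYP-D3(BJ)/def2-SVP in the gas phase in the series.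

One quantity to ask about is the charge on C4, the atom that carries the varied group. Bond orders are Wiberg bond orders in the IAO basis and charges are IAO charges, at B3LYP-D3(BJ)/def2-SVP. In rising order of the charge on C4 at the reactant end of the path: the trifluoromethyl member, 0.21 e, and the difluoromethyl member, 0.22 e, about the same; the 2-furyl member, 0.25 e, and the 4-pyridyl member, 0.25 e, and the benzyl member, 0.26 e, and the cyclopropyl member, 0.26 e, and the ethyl member, 0.26 e, about the same. Against these values, across the series the barrier in electronic energy above the minimum at the reactant end of the path at ωB97M-V/def2-TZVP//B3LYP-D3(BJ)/def2-SVP in the gas phase shows no usable straight-line relation with the charge on C4 at the reactant end of the path. The same atom can be followed to the saddle point. The two fluorinated groups have C4 with a charge of 0.12 e at the transition state of the trifluoromethyl member and C4 with a charge of 0.15 e at the transition state of the difluoromethyl member. The unsaturated rings have C4 with a charge of 0.19 e at the transition state of the 2-furyl member and C4 with a charge of 0.19 e at the transition state of the 4-pyridyl member. The three groups of carbon and hydrogen have C4 with a charge of 0.22 e at the transition state of the ethyl member, C4 with a charge of 0.22 e at the transition state of the cyclopropyl member and C4 with a charge of 0.21 e at the transition state of the benzyl member. Does this charge go along with the barrier here? Among the seven members, in seven of the eleven pairs that differ in both, the lower barrier in electronic energy above the minimum at the reactant end of the path at ωB97M-V/def2-TZVP//B3LYP-D3(BJ)/def2-SVP in the gas phase goes with the less positive charge on C4 at the transition state, in the other four with the more positive: the two do not go one way together; in three further pairs the barrier differs though that charge does not.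

How far apart are C7 and C4 at the transition state? Among the groups of carbon and hydrogen the optimised structures have a C7-C4 distance of 2.11 Å at the transition state of the ethyl member, a C7-C4 distance of 2.11 Å at the transition state of the cyclopropyl member and a C7-C4 distance of 2.11 Å at the transition state of the benzyl member. The fluorinated groups bring a C7-C4 distance of 2.14 Å at the transition state of the trifluoromethyl member and a C7-C4 distance of 2.14 Å at the transition state of the difluoromethyl member. The unsaturated rings bring a C7-C4 distance of 2.13 Å at the transition state of the 2-furyl member and a C7-C4 distance of 2.15 Å at the transition state of the 4-pyridyl member. Bond order gives a second view of the same bond: C7-C4 has made 61% of its change in bond order, while C7-C4 has made 58% of its change in bond order at the transition state of the benzyl member. As for the place on the path, the transition state of the 4-pyridyl member is late, and the transition state of the benzyl member is central.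

Now the energy between the closed ring and the open chain. Opening the ring with the 2-furyl group on C4 gives a reaction energy of -8.6 kcal/mol in electronic energy between the minima at the two ends of the path at ωB97M-V/def2-TZVP//B3LYP-D3(BJ)/def2-SVP in the gas phase for the 2-furyl member. The 4-pyridyl reactant opens with a reaction energy of -7.7 kcal/mol in electronic energy between the minima at the two ends of the path at ωB97M-V/def2-TZVP//B3LYP-D3(BJ)/def2-SVP in the gas phase for the 4-pyridyl member. The trifluoromethyl reactant gives a reaction energy of -5.4 kcal/mol in electronic energy between the minima at the two ends of the path at ωB97M-V/def2-TZVP//B3LYP-D3(BJ)/def2-SVP in the gas phase for the trifluoromethyl member. The difluoromethyl reactant comes to a reaction energy of -4.3 kcal/mol in electronic energy between the minima at the two ends of the path at ωB97M-V/def2-TZVP//B3LYP-D3(BJ)/def2-SVP in the gas phase for the difluoromethyl member. For the cyclopropyl reactant the calculation arrives at a reaction energy of -5.8 kcal/mol in electronic energy between the minima at the two ends of the path at ωB97M-V/def2-TZVP//B3LYP-D3(BJ)/def2-SVP in the gas phase for the cyclopropyl member. The benzyl reactant opens with a reaction energy of -5.4 kcal/mol in electronic energy between the minima at the two ends of the path at ωB97M-V/def2-TZVP//B3LYP-D3(BJ)/def2-SVP in the gas phase for the benzyl member. The ethyl reactant opens with a reaction energy of -5.0 kcal/mol in electronic energy between the minima at the two ends of the path at ωB97M-V/def2-TZVP//B3LYP-D3(BJ)/def2-SVP in the gas phase for the ethyl member. Does the reaction energy go along with the barrier here? Among the seven members, in every pair that differs in both, the lower barrier in electronic energy above the minimum at the reactant end of the path at ωB97M-V/def2-TZVP//B3LYP-D3(BJ)/def2-SVP in the gas phase goes with the lower reaction energy between the minima at the two ends of the path; in three further pairs the barrier differs though the reaction energy does not.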